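Methyl member: `C/[CH:6]=[CH:7]/[CH:4]=[CH2:8].O=C1C=C(Cl)C(=O)[CH:9]=[CH:2]1>>C[C@@H:6]1[CH:7]=[CH:4][CH2:8][C@H:9]2C(=O)C(Cl)=CC(=O)[C@@H:2]12`. Bromo member: `Br/[CH:6]=[CH:7]/[CH:4]=[CH2:8].O=C1C=C(Cl)C(=O)[CH:9]=[CH:2]1>>O=C1C=C(Cl)C(=O)[C@@H:9]2[CH2:8][CH:4]=[CH:7][C@@H:6](Br)[C@H:2]12`. Taken from left to right as drawn, the one reaction is a Diels-Alder reaction and so is the other.

Same in both: one left-hand molecule is the chloroquinone, a six-membered ring with two carbonyl groups, a chlorine atom and a double bond between C9 and C2. Its partner on the left-hand side is a diene, a chain of four carbons in the order C6, C7, C4, C8, with double bonds at C7-C6 and C8-C4. The right-hand side of each reaction is one molecule with two fused six-membered rings. Two bonds form, C8-C9 and C6-C2, and they close the new ring of C6, C7, C4, C8, C9 and C2, which shares C9-C2 with the quinone ring. C7-C6, C8-C4 and C9-C2 each drop to a single bond, and C4-C7 rises to a double bond. Every pair of atoms bonded on the left is still bonded on the right, so no bond is gone. The one changed group is on C6: a methyl group in the methyl member, a bromine atom in the bromo member. It sits directly on an atom whose bonds change: on the left-hand side C6 is the end carbon of the chain, in the C7-C6 double bond; on the right-hand side it is a ring carbon bonded to C2.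

Reactants and products keep the structures optimised at B3LYP-D3(BJ)/def2-SVP, where their harmonic frequencies are computed as well; the reaction energies compared come from the single level B3LYP-D3(BJ)/def2-SVP, for the gas phase; either member's reaction energy is a difference between the separate, relaxed molecules of the two sides: right-hand side less left-hand side; lower means more negative or less positive, and a lower member is named only where the two differ by more than 1.0 kcal/mol; free energy is meant at 298.15 K, with each molecule as an ideal gas at 1 atm; both reactions join two molecules into one; the entropy lost with the free motion of two molecules enters only the free energy, with a plus sign. In electronic energy, -41.5 kcal/mol is computed as the reaction energy of the methyl member, -45.3 kcal/mol as that of the bromo member, so that the bromo member lies 3.8 kcal/mol lower. In free energy the reaction energy of the methyl member is -22.2 kcal/mol and that of the bromo member -26.2 kcal/mol; the bromo member's reaction energy is the lower of the two, by 4.0 kcal/mol. On paper, the bromo member's reaction forwards and the methyl member's backwards add up to an exchange, whose energy is the bromo member's reaction energy less the methyl member's. The shifts from electronic energy to free energy are +19.3 kcal/mol (the methyl member) and +19.1 kcal/mol (the bromo member); that takes the difference from -3.8 kcal/mol to -4.0 kcal/mol: a change of 0.2 kcal/mol. The count for this class covers 3,577 pairs built from 3,821 reactions: one reaction energy shifts by 18.9 kcal/mol and a pair's difference by 0.4 kcal/mol (median sizes); in eight pairs out of ten the difference changes by 0.8 kcal/mol at most; 2,301 pairs can be ranked in electronic energy, and in free energy the ranking is unchanged in 2,071, reversed in none and lost, as too close, in 230; this pair was itself counted. Looking ahead to the next pair of this class, take the difference in free energy to be its value in electronic energy: within 0.8 kcal/mol of that value eight times out of ten; the lower member stays the lower in 2,071 of 2,301 pairs that can be ranked; for a single reaction energy the median shift is 18.9 kcal/mol, two times the difference's 0.4 kcal/mol or more; the counts compare one setting with the other and give no verdict on the harmonic treatment. This pair: a change of 0.2 kcal/mol in the difference, within the 0.8 kcal/mol that covers eight pairs in ten; the bromo member stays the lower member, in electronic energy and in free energy.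

How often such an estimate holds was counted on some computed cases of the class; for further cases it may hold less often.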